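In `C/[N:5]=[N+:1](\C)[N-:2]c1c(F)c(F)c(F)c(F)c1F.C[C:4]#[CH:8]>>C[N:5]1[N:1](C)[N:2](c2c(F)c(F)c(F)c(F)c2F)[C:4](C)=[CH:8]1`, the bonds to make are N5-C8 and N2-C4. As drawn, N5-N1 drops to a single bond and C8-C4 goes from triple to double, and both pairs of atoms stay joined. As drawn, from left to right, this step is a 1,3-dipolar cycloaddition of an azimine to an alkyne.

Look at what each partner brings. One is an open chain of three nitrogens: N5 carries a methyl group and is doubly bonded to N1, N1 carries a further methyl group and the formal plus charge, and N2 carries the formal minus charge and the pentafluorophenyl ring. The other is a small alkyne, with a methyl group on C4 and a hydrogen on C8. The ends of the nitrogen chain join the ends of the alkyne, N5 to C8 and N2 to C4. The product is a five-membered ring of three nitrogens and two carbons, with no formal charges left.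

A synthetic chemist wants one number from all this: how high is the barrier to bringing these two molecules together? A practical question comes with it: how far does that number differ from one level of theory to another?

The saddle point, with its ring of five reacting atoms, and the minima on both sides were optimised at B3LYP-D3(BJ)/def2-SVP. The levels ωB97M-V/def2-TZVP and ωB97X-D/6-311+G(d,p) enter as single points on those structures. Before any figure, the ground rules: energies are given in electronic energy at B3LYP-D3(BJ)/def2-SVP in the gas phase, unless something else is named, and a barrier is counted from the separated molecules.

Take the shifts before the barriers. Set against B3LYP-D3(BJ)/def2-SVP, ωB97M-V/def2-TZVP//B3LYP-D3(BJ)/def2-SVP raises the barrier, counted from the separated molecules, by 7.4 kcal/mol, both in electronic energy in the gas phase. The other single-point level comes next: set against B3LYP-D3(BJ)/def2-SVP, ωB97X-D/6-311+G(d,p)//B3LYP-D3(BJ)/def2-SVP raises the barrier, counted from the separated molecules, by 7.7 kcal/mol, both in electronic energy in the gas phase.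

The barriers themselves come now, in the same order of levels, starting from the level of the geometry. With the saddle point and the minima on both sides kept as optimised at B3LYP-D3(BJ)/def2-SVP, the barrier in electronic energy above the separated molecules in the gas phase comes to 12.4 kcal/mol at B3LYP-D3(BJ)/def2-SVP, 19.8 kcal/mol at ωB97M-V/def2-TZVP and 20.1 kcal/mol at ωB97X-D/6-311+G(d,p).

One question remains: what is the energy of the ring against its two starting molecules? The calculation comes to a reaction energy of -54.0 kcal/mol in electronic energy between the separate, relaxed molecules of the two sides at B3LYP-D3(BJ)/def2-SVP in the gas phase. Next stands a reaction energy of -52.9 kcal/mol in electronic energy between the separate, relaxed molecules of the two sides at ωB97M-V/def2-TZVP//B3LYP-D3(BJ)/def2-SVP in the gas phase. The last figure for this step is a reaction energy of -52.4 kcal/mol in electronic energy between the separate, relaxed molecules of the two sides at ωB97X-D/6-311+G(d,p)//B3LYP-D3(BJ)/def2-SVP in the gas phase.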